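In `C=C[N:9]=[N+:8]=[N-:6].CC(=O)N(C)C[C:2]#[CH:7]>>C=C[n:9]1[n:8][n:6][c:2](CN(C)C(C)=O)[cH:7]1` two bonds have to be made and none is drawn as breaking: N9-C7 forms between the substituted nitrogen of the azide and the terminal carbon of the alkyne, and N6-C2 forms between the terminal nitrogen of the azide and the internal carbon of the alkyne. One molecule is vinyl azide, a chain of three nitrogens in which N9 carries the vinyl group and is joined by a double bond to N8, and N8 is joined by a double bond to N6. N8 has a formal positive charge and N6 a formal negative charge. The other molecule is a tertiary amide. In it, C7 carries a hydrogen and is joined by a triple bond to C2, and C2 carries a methylene group. That methylene group is bonded to the amide nitrogen, which bears a methyl group and an acetyl group. What is new in the product is a five-membered ring of three nitrogens and two carbons, running N9, N8, N6, C2, C7, in which C7-C2 and N8-N6 are ring bonds.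

The numbers of 37 reactions of our own computing, each, as drawn, a 1,3-dipolar cycloaddition of an azide to an alkyne, stand together on a card (a summary in numbers, counted over reactions of one class) of this reaction's class; all of them pair an azide with a terminal alkyne; the card takes, of each reaction, the path that bonds the substituted carbon of the alkyne to the terminal nitrogen of the azide. What changes across the card's reactions: the group on the azide's nitrogen and the group on the methylene carbon beside a terminal triple bond; apart from that they are drawn alike. All energies here are electronic, at ωB97M-V/def2-TZVP//B3LYP-D3(BJ)/def2-SVP in the gas phase, and a barrier is measured from the separated molecules. The card's barriers: median 19.4 kcal/mol; eight in ten from 17.6 kcal/mol to 20.5 kcal/mol. The card's test on itself: each member is left out in turn and given the median of the others; the mean absolute error is 0.8 kcal/mol, and 89% of the estimates lie within two kcal/mol. The estimate for this reaction is 19.4 kcal/mol: the median of the members beside it. 19.0 kcal/mol is the barrier from this reaction's own calculation. This barrier lies inside the span in which eight of ten of the card's barriers lie. The estimate missed by 0.4 kcal/mol, too high; that is smaller than the card's mean error of 0.8 kcal/mol. At the saddle point, N9-C7: between 2.15 Å and 2.21 Å in eight of ten of the card's reactions, 2.18 Å by the card's estimate, 2.21 Å in the calculation; N6-C2: between 2.17 Å and 2.24 Å in eight of ten of the card's reactions, 2.20 Å by the card's estimate, 2.15 Å in the calculation. To within 0.03 Å the estimate makes the two forming bonds equally long, whereas the calculation has N9-C7 as the longer.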